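I start with the drawing: `O=[C:3]1O[CH:2]=[C:7](O)[CH:8]1O>>O=[C:3]1O[CH:2]1/[C:7](O)=[CH:8]/O`. C3 carries the carbonyl oxygen and is also bonded to the ring oxygen. C2 is bonded to that same ring oxygen and holds one hydrogen. C7 carries a hydroxyl group. C8 carries a second hydroxyl group and one hydrogen. The double bond between C2 and C7 therefore has an oxygen on each of its ends. C8 sits next to C7 on one side and next to the carbonyl carbon C3 on the other.

Now the rings. The ring on the left has five atoms: four carbons and one oxygen. The ring on the right has three atoms: two carbons and one oxygen. Both sides are a single neutral molecule. Nothing joins and nothing leaves. No hydrogen moves. Both hydroxyl groups stay where they are, and the carbonyl oxygen stays on C3.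

So what must change? C3-C2 forms. C8-C3 breaks. C7-C2 drops to a single bond. C8-C7 rises to a double bond. That makes C3 the travelling atom. It moves from one end of the chain C8, C7, C2 to the other. At the transition state the reacting atoms form a ring of four atoms.

Before I look at any energy, I set down what a forecaster thought from the structures alone. The forecaster reasoned that breaking C8-C3 would leave charge or radical character on C8. It reasoned that the neighbouring enol and its oxygen would stabilise that centre. The forecaster argued that this should make the breaking the leading motion, and that C2 would be pulled toward C3 only after the acyl fragment had loosened. The forecaster expected a single saddle point with no true intermediate. The forecaster judged the product strongly destabilised by its three-membered ring, so the transition state should lie late. The forecaster reasoned that the acyl shift would be poorly matched electronically and that the barrier would exceed those of ordinary sigmatropic shifts.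

Those expectations are on the page. Now I follow the path. My convention is this: barriers are counted from the minimum at the reactant end of the path; unless something else is named they are given in electronic energy, in the gas phase, at B3LYP-D3(BJ)/def2-SVP. Bond orders are Wiberg bond orders in the IAO basis. The two bonds I look at are C3-C2 and C8-C3. Each one comes with its bond order.

I stop on the climb and look at both. At 50% of the stretch of the path in which the bonds change the electronic energy at B3LYP-D3(BJ)/def2-SVP in the gas phase is 61.5 kcal/mol above the minimum at the reactant end of the path, with C3-C2 at 1.96 Å (bond order 0.18), C8-C3 at 2.06 Å (0.55).

Next question: where is the top of the climb? The transition state lies at 67% of the stretch of the path in which the bonds change. For the character of that point, the blind forecast that the transition state would be late does not hold: judged by how far the bond changes have come, the transition state is central.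

How high is that top? The calculation finds a 70.7 kcal/mol barrier in electronic energy above the minimum at the reactant end of the path at B3LYP-D3(BJ)/def2-SVP in the gas phase. Recounted at the second level, the climb comes out as a 72.9 kcal/mol barrier in electronic energy above the minimum at the reactant end of the path at ωB97M-V/def2-TZVP//B3LYP-D3(BJ)/def2-SVP in the gas phase. The blind forecast of 58.0 kcal/mol for the barrier in electronic energy above the minimum at the reactant end of the path at B3LYP-D3(BJ)/def2-SVP in the gas phase lies 12.7 kcal/mol under the calculated value.

I turn to the two bonds at C3. What about their sequence? The blind forecast that C8-C3 would change before C3-C2 along the path has the numbers leaning in its favour: the bond orders put C8-C3 ahead, though the lead is not wide enough on every measure for a firm call.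

And the course of the whole change? The forecast that the path would run in one stage holds: along the path the bonds change in one stage.

I go past the top and look at the same two distances again. At 76% of the stretch of the path in which the bonds change the electronic energy at B3LYP-D3(BJ)/def2-SVP in the gas phase is 67.8 kcal/mol above the minimum at the reactant end of the path, with C3-C2 at 1.72 Å (bond order 0.61), C8-C3 at 2.25 Å (0.21). The point at 76% of that stretch is not the path's end: its energy stands 41.4 kcal/mol above the minimum at the product end of the path. For the whole step I note a reaction energy of 26.4 kcal/mol in electronic energy between the minima at the two ends of the path at B3LYP-D3(BJ)/def2-SVP in the gas phase.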